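Look first at what sits on the reacting atoms in `CC(=O)c1ccc([C:4]#[CH:5])cc1.C[S:7][OH:2]>>CC(=O)c1ccc(/[CH:4]=[CH:5]/[S@@:7](C)=[O:2])cc1`. C4 carries the benzene ring, and that ring has an acetyl group para to the alkyne. C5 is the end of the alkyne and carries its own hydrogen. In the partner, S7 holds a methyl group and O2, and O2 holds H2. As drawn, C4-H2 forms, C5-S7 forms and O2-H2 breaks, so two bonds form and one breaks. C4-C5 is a triple bond on the left and a double bond on the right, and O2 stays on S7 as the sulfoxide oxygen, with O2-S7 going from a single to a double bond. As drawn, from left to right, this step is a syn addition of a sulfenic acid to an alkyne over five centres, giving the vinyl sulfoxide.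

As someone who makes molecules, I have two plain questions. How high is the barrier for this step? And how far does that number shift when the same structures are taken through other levels?

The saddle point and the minima on both sides were optimised at B3LYP-D3(BJ)/def2-SVP, and every other level here is a single point on those geometries. The setting, unless another is named: electronic energy, B3LYP-D3(BJ)/def2-SVP, the gas phase, with a barrier measured from the separated molecules. For the climb to the saddle point, the calculation finds a barrier that comes to 9.2 kcal/mol above the separated molecules, in electronic energy at B3LYP-D3(BJ)/def2-SVP in the gas phase. Between the two ends of the step stands a -26.6 kcal/mol reaction energy between the separate, relaxed molecules of the two sides, in electronic energy at B3LYP-D3(BJ)/def2-SVP in the gas phase.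

Now the other levels, one at a time, beginning with B3LYP/def2-SVP, which keeps the basis set of the optimisation. The step has a barrier that comes to 14.7 kcal/mol above the separated molecules, in electronic energy at B3LYP/def2-SVP//B3LYP-D3(BJ)/def2-SVP in the gas phase. Its two ends are separated by a -20.8 kcal/mol reaction energy between the separate, relaxed molecules of the two sides, in electronic energy at B3LYP/def2-SVP//B3LYP-D3(BJ)/def2-SVP in the gas phase. With B3LYP-D3(BJ)/def2-SVP as the reference, B3LYP/def2-SVP//B3LYP-D3(BJ)/def2-SVP gives a barrier, counted from the separated molecules, that is 5.5 kcal/mol higher, in electronic energy in the gas phase.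

The next level, B3LYP-D3(BJ)/6-31G(d), changes the basis set. What does the saddle point come to there? The answer is a barrier that comes to 9.5 kcal/mol above the separated molecules, in electronic energy at B3LYP-D3(BJ)/6-31G(d)//B3LYP-D3(BJ)/def2-SVP in the gas phase. The two sides are then separated by a -31.5 kcal/mol reaction energy between the separate, relaxed molecules of the two sides, in electronic energy at B3LYP-D3(BJ)/6-31G(d)//B3LYP-D3(BJ)/def2-SVP in the gas phase. With B3LYP-D3(BJ)/def2-SVP as the reference, B3LYP-D3(BJ)/6-31G(d)//B3LYP-D3(BJ)/def2-SVP moves the barrier, counted from the separated molecules, by no more than 0.3 kcal/mol, in electronic energy in the gas phase: the two values count as about the same.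

Then comes a change of both functional and basis set, PBE0-D3(BJ)/def2-TZVP. Here the step has a barrier that comes to 7.2 kcal/mol above the separated molecules, in electronic energy at PBE0-D3(BJ)/def2-TZVP//B3LYP-D3(BJ)/def2-SVP in the gas phase. For the two ends, the calculation has a -38.3 kcal/mol reaction energy between the separate, relaxed molecules of the two sides, in electronic energy at PBE0-D3(BJ)/def2-TZVP//B3LYP-D3(BJ)/def2-SVP in the gas phase. With B3LYP-D3(BJ)/def2-SVP as the reference, PBE0-D3(BJ)/def2-TZVP//B3LYP-D3(BJ)/def2-SVP gives a barrier, counted from the separated molecules, that is 2.0 kcal/mol lower, in electronic energy in the gas phase.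

One level remains, ωB97X-D/6-311+G(d,p). On the same structures it has a barrier that comes to 17.4 kcal/mol above the separated molecules, in electronic energy at ωB97X-D/6-311+G(d,p)//B3LYP-D3(BJ)/def2-SVP in the gas phase. Between the two sides it has a -23.9 kcal/mol reaction energy between the separate, relaxed molecules of the two sides, in electronic energy at ωB97X-D/6-311+G(d,p)//B3LYP-D3(BJ)/def2-SVP in the gas phase. With B3LYP-D3(BJ)/def2-SVP as the reference, ωB97X-D/6-311+G(d,p)//B3LYP-D3(BJ)/def2-SVP gives a barrier, counted from the separated molecules, that is 8.2 kcal/mol higher, in electronic energy in the gas phase. Outside that comparison, ωB97M-V/def2-TZVP, which benchmarks usually find more accurate, gives this step a barrier of 14.7 kcal/mol and a reaction energy of -31.4 kcal/mol on the same geometries.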